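The bonds to be made and broken are read from the two sides of one drawing: `COC(=O)[c:4]1[n:1][n:6][cH:3][n:9][n:7]1.C[C:8]#[C:10]CO>>COC(=O)[C@@:4]12[N:1]=[N:6][C@@H:3]([N:9]=[N:7]1)[C:8](C)=[C:10]2CO`. The step drawn here, read from left to right, is a Diels-Alder reaction of an azine with an alkyne. Two bonds are new on the product side, C4-C10 and C3-C8, and each joins a carbon of the six-membered ring to a carbon of the triple bond. No link between two atoms is gone; the other changes in the drawing are changes of bond order. The left-hand molecule is a tetrazine, a six-membered ring of four nitrogen atoms and two carbon atoms, and it carries a methyl ester group at C4. C3, across the ring from C4, bears a hydrogen atom. The right-hand molecule is a primary alcohol with an internal triple bond between C8 and C10: C8 bears a methyl group and C10 a hydroxymethyl group. C4-C10 links the ester-bearing carbon to the hydroxymethyl-bearing one, and C3-C8 links the hydrogen-bearing carbon to the methyl-bearing one. C4-N1, C4-N7, N6-C3 and N9-C3 each drop to a single bond. N1-N6 and N7-N9 each rise to a double bond. C10-C8 drops from a triple to a double bond. The product is a single bicyclic molecule with C4 and C3 as bridgeheads, spanned by three two-atom bridges: N1 and N6, N7 and N9, C10 and C8. Both bridgeheads are drawn as stereocentres. Both reaction energies are differences between the separate, relaxed molecules of the two sides, product side less reactant side; the geometries, the harmonic frequencies and the energies all come from one level, B3LYP-D3(BJ)/def2-SVP in the gas phase; the class is one in which two molecules become one; ideal gases, 1 atm for each species, 298.15 K: so the free energies are defined; the entropy term is the step's change of entropy times minus the temperature, and entropy that is lost gives that term a plus sign. This step's reaction energy is -46.0 kcal/mol in electronic energy and -25.8 kcal/mol in free energy: a correction of +20.2 kcal/mol. By itself the entropy term is +18.0 kcal/mol: of two molecules' translation and rotation only one molecule's is left in the product; beside the entropy term stands +2.2 kcal/mol of zero-point energy and thermal enthalpy. Whatever the class, over 30,148 computed steps in which two molecules become one, the largest with 28 non-hydrogen atoms, the corrections centre on a median of +18.1 kcal/mol, with four in five between +16.0 kcal/mol and +19.8 kcal/mol; for a step whose class is not counted, that gives the rule by the count of molecules: electronic reaction energy plus 18.1 kcal/mol, margin 2.1 kcal/mol. The margin is too narrow for some kinds of joining, though, whose correction is only about 15 kcal/mol. Among 182 counted steps of this class the median correction is +17.7 kcal/mol; +15.7 kcal/mol to +19.3 kcal/mol holds four in five; the step told here stands over that range. For a further step of the class: add 17.7 kcal/mol to its electronic reaction energy to obtain the one in free energy; margin 2.0 kcal/mol, and at least four in five of the counted corrections lie that near the median; such a margin covers the correction alone and says nothing of how accurate either reaction energy is. For this step the estimate by the count of molecules is -27.9 kcal/mol, the computed value -25.8 kcal/mol: 2.1 kcal/mol away, inside the count's margin of 2.1 kcal/mol. Worked with the class's median, -46.0 kcal/mol plus 17.7 kcal/mol comes to -28.3 kcal/mol, which lies 2.5 kcal/mol from the computed -25.8 kcal/mol, outside the class's margin of 2.0 kcal/mol; the nearer estimate is the one by the count of molecules.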